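Here is the problem as it is set. We have `C[CH:9]([C:7](C)=[C:4]=O)[CH2:5]N>>C/[CH:9]=[C:7](/C)[C:4](=O)[CH2:5]N`, a single step inside one molecule, and we want to know how high the barrier is and what the reaction energy comes to. On the convention of the answer: barriers are counted from the reactant as the data set optimised it on its own; unless something else is named they are given in electronic energy, in the gas phase, at B3LYP-D3/TZVP. The RGD1 data set gives the energies, at B3LYP-D3/TZVP; ours, on the set's geometries, are the bond orders and charges, at B3LYP-D3(BJ)/def2-SVP; the set assigned the saddle point to this reaction with a trained classifier, and it reports no path followed from it at a DFT level. The data set lists this step in the opposite direction: the side told here as the reactant is the one that it lists as the product, and the barrier told here is counted from the data set's own energies of the saddle point and of that side.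

Let us read the structures before anything else. In the reactant `C[C:7](=[C:4]=O)[CH:9](C)[CH2:5]N`, C9 is a saturated carbon that carries a methyl group, the aminomethyl carbon C5, and C7. C7 carries its own methyl group and is doubly bonded to C4, which in turn is doubly bonded to oxygen. In the product `C/[CH:9]=[C:7](/C)[C:4](=O)[CH2:5]N`, C5 with its amino group sits on C4, and C4 is drawn as a ketone carbon. So between the two pictures C5-C9 breaks and C5-C4 forms. In the drawings C4-C7 drops to a single bond and C7-C9 rises to a double bond. The atoms C5, C9, C7 and C4 make up a ring of four atoms at the saddle point, with the migrating carbon bridging the ends of a three-carbon unit.

What should a solver make of that without a computer? The forecaster reasoned that a shift of a saturated carbon over three carbons through a tight four-centre arrangement would be intrinsically costly. It thought that the amino group on the migrating carbon could soften the cost, and that the ketene carbon should accept the incoming carbon well because the oxygen could take up charge. The forecaster judged the product to be much the more stable side, and it reasoned that this would pull the barrier down. The forecaster concluded that the difficulty of the four-centre migration should nonetheless decide the height of the barrier. For the geometry, the forecaster pictured the migrating carbon between its two partners with both partial bonds long, and it expected the forming bond to be slightly the shorter one because the oxygen would help to take up the incoming electron pair.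

Now the height. For this case the calculation gives a barrier in electronic energy at B3LYP-D3/TZVP in the gas phase (above the reactant as the data set optimised it on its own) that comes to 77.3 kcal/mol. On the barrier: the blind forecast of 45.0 kcal/mol for the barrier in electronic energy at B3LYP-D3/TZVP in the gas phase (above the reactant as the data set optimised it on its own) came out 32.3 kcal/mol too low. The next question is what the two sides differ by, and here the calculation gives a reaction energy of -6.2 kcal/mol in electronic energy at B3LYP-D3/TZVP in the gas phase (between the molecules of the two sides, each as the data set optimised it on its own). For the way back the calculation gives a reverse barrier of 83.6 kcal/mol in electronic energy at B3LYP-D3/TZVP in the gas phase (above the product as the data set optimised it on its own).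

Then the shape of the saddle point, and we begin with the two distances to the migrating carbon. The calculation gives this comparison: C5-C4 at the transition state, 2.12 Å, is shorter than C5-C9, 2.36 Å. On the breaking bond: the blind forecast of 2.12 Å for C5-C9 at the transition state came out 0.24 Å too short. On the forming bond: the forecast of 2.05 Å for C5-C4 came out 0.07 Å too short, which counts as a hit.

Distances are one thing, and how much bonding is left in them is another, so we need one definition: by bond order is meant the Wiberg bond order in the IAO basis, by charge the IAO charge, at B3LYP-D3(BJ)/def2-SVP on the data set's geometries. At the migrating carbon the calculation gives a C5-C9 bond order of 0.31 at the transition state and a C5-C4 bond order of 0.41. In shares of the whole change, C5-C9 has made 69% of its change in bond order, and C5-C4 has made 42% of its change in bond order. The three-carbon backbone is the other part of the four-membered ring, and there the calculation gives a C4-C7 bond order of 1.44 and a C7-C9 bond order of 1.27. On where the saddle point lies between the two sides: the two forming and breaking bonds have made 56% of their change in bond order on average, and the transition state is central.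

One question is left on the whiteboard: where does the charge sit among the three carbons that trade the bond? The calculation gives -0.25 e on C5 at the transition state, 0.34 e on C4 and -0.01 e on C9.

In short: a barrier of 77.3 kcal/mol in electronic energy at B3LYP-D3/TZVP in the gas phase (above the reactant as the data set optimised it on its own); a reaction energy of -6.2 kcal/mol in electronic energy at B3LYP-D3/TZVP in the gas phase (between the molecules of the two sides, each as the data set optimised it on its own).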